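Both paths set out from the same two molecules, `[CH2:7]=[NH+:6][CH2-:5]` and `CCO[CH:2]=[C:1](C)C`, and both end in the same ring, `CCO[C@@H:2]1[CH2:7][NH:6][CH2:5][C:1]1(C)C`. The whole change is drawn as `[CH2:7]=[NH+:6][CH2-:5].CCO[CH:2]=[C:1](C)C>>CCO[C@@H:2]1[CH2:7][NH:6][CH2:5][C:1]1(C)C`. In the first molecule three heavy atoms stand in a row: the methylene carbon C7, the nitrogen N6 and the carbon C5. The positive formal charge lies on N6 and the negative formal charge on C5. The second molecule is an alkene: C2 bears the ethoxy group and one hydrogen, and C1 bears two methyl groups. The end carbons of the dipole each meet one alkene carbon, C7 going to C2 and C5 going to C1. Two bonds form, C7-C2 and C5-C1. C7-N6 drops to a single bond, and C2-C1 drops to a single bond as well. The drawn product carries no formal charges. Its ring has five atoms, C1, C2, C7, N6 and C5, with a hydrogen on N6, the ethoxy group still on C2 and both methyl groups still on C1.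

The same bonds form on both paths. The two paths differ by name: one is exo, the other endo, and the ethoxy group is the reference group for that name. What stays open can be put as questions. How do the two forming bonds compare in length at each transition state? How far has each of them come? How high is each barrier, and how far apart do the two barriers stand?

Take the exo path. In the calculation its transition state holds the reacting atoms in a ring of five atoms. Which of the two forming bonds is the shorter there? C5-C1 at the exo transition state, 2.36 Å, is shorter than C7-C2, 2.53 Å. Length is one measure of progress; the other is bond order, and here the bond orders are of Wiberg's kind, in the IAO basis, at B3LYP-D3(BJ)/def2-SVP. Does the shorter bond also stand further along? C5-C1 and C7-C2 are about equally far along at the exo transition state.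

The endo path has a ring of five reacting atoms at its transition state too. Which bond is the shorter on this path? C5-C1 at the endo transition state, 2.41 Å, is shorter than C7-C2, 2.47 Å. By the same measure of progress, at the endo transition state, C5-C1 and C7-C2 are about equally far along. Where do the two transition states stand between the ends of their paths? The transition state is early in both paths.

The heights of the two transition states come next. The level is ωB97M-V/def2-TZVP//B3LYP-D3(BJ)/def2-SVP in the gas phase, the energies are given in electronic energy and a barrier is counted from the separated molecules, unless something else is named. For the two paths, the barrier in electronic energy above the separated molecules at ωB97M-V/def2-TZVP//B3LYP-D3(BJ)/def2-SVP in the gas phase on the exo path, 4.1 kcal/mol, and that on the endo path, 4.8 kcal/mol, are about the same. Put as a gap, the barrier in electronic energy above the separated molecules at ωB97M-V/def2-TZVP//B3LYP-D3(BJ)/def2-SVP in the gas phase of the endo path and that of the exo path lie 0.7 kcal/mol apart, which counts as about the same. Between the two paths, the exo path and the endo path lie too close to name a winner. At the product end, the reaction energy in electronic energy between the separate, relaxed molecules of the two sides at ωB97M-V/def2-TZVP//B3LYP-D3(BJ)/def2-SVP in the gas phase on the exo path, -70.5 kcal/mol, and that on the endo path, -70.5 kcal/mol, are about the same.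

What differs between the two transition states? The forming bonds can be set side by side across the paths. For the bond between the methylene carbon and the ethoxy-bearing carbon, C7-C2 at the endo transition state, 2.47 Å, is shorter than that bond at the exo transition state, 2.53 Å. For the bond between the other two reacting carbons, C5-C1 at the exo transition state, 2.36 Å, is shorter than that bond at the endo transition state, 2.41 Å. As for progress and the balance between the forming bonds, the two paths are about the same in the mean share of their change in bond order that the two forming bonds have made and the synchronicity, all at the transition state. How far does the gap hang on the level of the energy? At the level of the geometries, the barrier in electronic energy above the separated molecules at B3LYP-D3(BJ)/def2-SVP in the gas phase on the exo path, 1.8 kcal/mol, and that on the endo path, 2.5 kcal/mol, are about the same.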